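Question: in the rearrangement `CO[C@@H:8]([CH:1]=[CH2:7])[O:5][C:3](N(C)C)=[CH2:4]>>CO/[CH:8]=[CH:1]/[CH2:7][CH2:4][C:3](N(C)C)=[O:5]`, which of the two bonds, C4-C7 or O5-C8, has changed further at the transition state, and which atoms of the drawing does that bond join?

The starting molecule is an open chain. A central carbon carries a hydrogen, a methoxy group, a vinyl group and an oxygen; that oxygen leads on to a carbon bearing a dimethylamino group and a terminal methylene group. The product is an amide whose carbonyl carbon is joined through two methylene groups to a methoxy-substituted alkene. One bond forms, C4-C7, and one bond breaks, O5-C8. The reacting atoms make a ring of six atoms at the transition state, in a chair shape.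

The IAO charges on the labelled atoms, at B3LYP-D3(BJ)/def2-SVP, in e, each at the reactant end of the path, at the transition state and at the product end: C4 -0.43, -0.41, -0.28; C3 0.28, 0.33, 0.41; O5 -0.38, -0.49, -0.50; C8 0.27, 0.22, 0.06; C1 -0.15, -0.21, -0.24; C7 -0.27, -0.22, -0.22.

O5 is the oxygen that links the carbon bearing the methoxy and vinyl groups to the carbon bearing the dimethylamino group, and it ends as the carbonyl oxygen of the amide. In the calculation, the largest shift toward negative charge among the labelled atoms on the way to the transition state is O5's: 0.11 e. Over the six ring atoms, from the methylene carbon C4 round to the vinyl end C7, summed without regard to sign, the charge on the labelled atoms is larger at the transition state than at either end of the path.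

In the same order, the Wiberg orders (IAO basis, at B3LYP-D3(BJ)/def2-SVP) of the bonds that change: C4-C7 0.00, 0.23, 0.98; O5-C8 0.90, 0.40, 0.00; C3-O5 1.00, 1.28, 1.69; C8-C1 0.99, 1.23, 1.81; C4-C3 1.76, 1.47, 0.97; C1-C7 1.97, 1.65, 1.03.

C4-C7 joins the two terminal methylene carbons of the chain, that of the amino-substituted alkene and that of the vinyl group. O5-C8 is the single bond between the linking oxygen and the carbon that holds the methoxy group. The computed bond orders show that of the bonds that form or break, O5-C8, which breaks, has come furthest at the transition state, 55% of its change in bond order, and C4-C7, which forms, least, 23%.

A synchronicity of 1 would mean that the bonds that form or break (C4-C7 and O5-C8) have all gone through the same share of their change in bond order at the transition state; it is 0.59, and the bonds that only change their order are not counted in it.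

As for the linking oxygen of the chain, the bond furthest along, O5-C8, ends at O5.

For the passage of the open chain through the six-membered chair at which O5-C8 breaks and C4-C7 forms, the calculation finds a barrier in electronic energy above the reactant at its lowest located minimum at ωB97M-V/def2-TZVP//B3LYP-D3(BJ)/def2-SVP in the gas phase that comes to 22.7 kcal/mol.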